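Question: in `C/[N:7]=[NH+:6]/[C-:9](C)O.[CH4:3]>>C[NH:7][NH:6][C:9](C)(O)[CH3:3]`, at which of the three places, the two ends of the path and the transition state, is the carbon atom of methane most negative?

Answer. The first partner, `C/[N:7]=[NH+:6]/[C-:9](C)O`, is drawn as a chain in which a methyl-bearing nitrogen is doubly bonded to a protonated nitrogen, and this is joined to a formally anionic carbon that bears a methyl and a hydroxyl group. The second partner is methane, `[CH4:3]`. In the product `C[NH:7][NH:6][C:9](C)(O)[CH3:3]`, C9-C3 forms, N7-H3 forms and C3-H3 breaks.

For the starting point, the reactant end of the path is one complex in which the two partners lie side by side.

In e, and in the order reactant end of the path, transition state, product end, the named atoms bear these IAO charges, at B3LYP-D3(BJ)/def2-SVP: C9 0.24, 0.34, 0.35; C3 -0.54, -0.65, -0.42; H3 0.15, 0.19, 0.21; N7 -0.41, -0.32, -0.30; N6 -0.01, -0.15, -0.33.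

C3 is the methane carbon, bonded to H3 at the start and to C9 in the product: C3 is more negative at the transition state than at either end of the path: by 0.11 e than at the reactant end, by 0.23 e than at the product end. N6 is the nitrogen drawn with the positive formal charge, placed between N7 and C9: the largest shift toward negative charge among the named atoms on the way to the transition state is N6's: 0.14 e.

The Wiberg bond orders (IAO basis, at B3LYP-D3(BJ)/def2-SVP) of the bonds that change, again at the reactant end of the path, the transition state and the product end: C9-C3 0.00, 0.29, 0.99; N7-H3 0.01, 0.52, 0.91; C3-H3 0.96, 0.42, 0.00; C9-N6 1.44, 1.30, 0.95. N6-N7 also changes, from a double to a single bond in the drawing.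

C3-H3 is the carbon-hydrogen bond of methane and C9-C3 joins the methyl group to the hydroxyl-bearing carbon: at the transition state C3-H3, which breaks, has gone through 57% of its change in bond order, the most among the bonds that form or break, and C9-C3, which forms, through 29%, the least. The synchronicity at the transition state is 0.81: it is counted only over the bonds that form or break (C9-C3, N7-H3 and C3-H3), not over those that only change their order, and 1 would mean that all of them have gone through the same share of their change in bond order.

Added up over the changing bonds that end at one atom, the Wiberg orders at the reactant end of the path, at the transition state and at the product end come to: C3 (C9-C3 and C3-H3): 0.96, 0.71, 0.99, lowest at the transition state. Of every 100 named atoms, in the steps computed for this set as this one was, that have two or more changing bonds and are more negative at the transition state than at either end of the path, the sum of these bonds' orders is lowest at the transition state, by 0.10 or more against both ends, in 95, neither lowest nor highest by that much in 5, and highest in 0; C3 is one of the 95 with the lowest sum at the transition state.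

For the passage of H3 and the methyl group onto the chain, the calculation gives a 32.1 kcal/mol barrier in electronic energy above the separated molecules at ωB97M-V/def2-TZVP//B3LYP-D3(BJ)/def2-SVP in the gas phase.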